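`[CoH:4]<-1(<-[CH2:5]=[CH:3]1CCCCCN=C=S)(<-[P:2](c1ccccc1)(c1ccccc1)c1ccccc1)(<-[C-]#[O+])<-[C-]#[O+]`

The organic partner is a terminal alkene whose chain ends in an isothiocyanate group, held side-on on cobalt Co4 through C3 and C5, with H4 sitting on the same metal as a hydride. Here is the step to study:

`[CoH:4]<-1(<-[CH2:5]=[CH:3]1CCCCCN=C=S)(<-[P:2](c1ccccc1)(c1ccccc1)c1ccccc1)(<-[C-]#[O+])<-[C-]#[O+]>>[Co:4](<-[C-]#[O+])(<-[C-]#[O+])(<-[P:2](c1ccccc1)(c1ccccc1)c1ccccc1)[CH2:5][CH2:3]CCCCCN=C=S`

What happens here is an insertion of an alkene into a cobalt-hydrogen bond that gives the linear alkyl. In the starting complex Co4 holds triphenylphosphine and two carbon monoxide ligands. A neural network potential named OrbMol v2 yielded both geometries and energies; OrbMol v2 approximates ωB97M-V/def2-TZVPD, and a small network trained at this level on similar steps corrected energies and geometries alike. At the start the alkene is already lined up with the bond from Co4 to H4. On Co4, P2 starts beside H4, and at the end it still stands beside H4. Worth writing down as well: all three points were computed as singlets.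

The forecaster had the structures, the type of step, the method and a remark on the start, but no number. The forecaster judged the metal electron-rich, with a strong donor in the phosphine and only two carbonyls drawing density back. It reasoned that little reorganisation stood between H4 and its move to C3, and that the spherical orbital of hydrogen could bond to Co4 and C3 at once, which pointed to a small barrier, though not a vanishing one. It expected the phosphine to hinder the ligand rearrangement somewhat and, through its donation, to make the starting complex more stable than its all-carbonyl relative, and both effects pushed the barrier up a little. It treated the long chain as a remote alkyl substituent on C3 with little electronic effect, its mild bulk kept away from the metal by the attachment through C5. It expected a modest downhill change, with a strong carbon-hydrogen bond and a cobalt-carbon sigma bond replacing the metal-hydride bond and the pi hold on the alkene, and with an agostic contact easing the open site. For the saddle point it reasoned toward an early to middling position, with hydrogen bridging, Co4-H4 stretched only a little and C3-H4 still long.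

Now the computed side of the story. Barriers count from the first minimum, as gas-phase electronic energy. The insertion climbs over a 1.5 kcal/mol barrier. The barrier belongs to a single initial conformer. The guess for the barrier, 6.0 kcal/mol, proved 4.5 kcal/mol too high. The product form faces a return barrier of 7.1 kcal/mol. Counted from the start, the final form is 5.6 kcal/mol lower. The guess for end minus start, -4.0 kcal/mol, was 1.6 kcal/mol too high. In one direction, forward or back, the barrier lies near the method's error. Zero-point energy is not part of the electronic energies, while a hydrogen moves in this step.

On to the geometry, tracking the moving hydrogen first. C3-H4 forms while Co4-H4 and Co4-C3 turn into an agostic contact. At the transition state Co4-H4 measures 1.49 Å; it is 1.47 Å in the reactant form and 1.71 Å in the product form. The guess for Co4-H4 at the saddle point, 1.53 Å, proved 0.04 Å too long. C3-H4 runs from 1.65 Å at the saddle point to 1.18 Å in the product form. For C3-H4 in the transition state the guess, 1.65 Å, equals what was computed. At the saddle point the angle Co4-H4-C3 comes to 86°. The metal and the alkene carbons come next. At the transition state Co4-C3 stands at 2.15 Å; it is 2.24 Å in the reactant form and 2.21 Å in the product form. Co4-C5 is 2.07 Å in the transition structure and 1.96 Å in the product form. In the reactant form C3-C5 is 1.37 Å, at the saddle point 1.40 Å, in the product form 1.49 Å. Then the phosphine, which stays on the metal throughout. Co4-P2 runs from 2.18 Å in the reactant form to 2.21 Å in the transition state and to 2.26 Å in the product form. Though it is not drawn, at the end H4 and C3 are still held by Co4, an agostic contact.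

Two last items for the notes. Forms with the ligands rearranged were not computed. No other reactive group of the molecule was tested. This is a single step of the cycle, from a complex treated as already formed.

Which carbon ends on cobalt was set by the drawing and not found by the calculation.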